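Notes for later, reading the groups off the drawing: `O=[C:5]1[C@@H:4]2[CH:3]=[CH:7][C@:8](C(F)(F)F)([O:2]1)[CH:6]=[C:9]2C(F)(F)F>>O=[C:5]=[O:2].FC(F)(F)[c:8]1[cH:7][cH:3][cH:4][c:9](C(F)(F)F)[cH:6]1`. The reactant has one trifluoromethyl group on C8 and another on C9. C8 is a quaternary carbon: it holds that trifluoromethyl group, the ring oxygen O2, and the alkene carbons C7 and C6. C4 holds a hydrogen, the carbonyl carbon C5, and the alkene carbons C3 and C9. That puts the group on C9 right next to C4, while the group on C8 stands directly on a reacting carbon. C3, C7 and C6 each carry one hydrogen and nothing else beyond their ring neighbours. C5 carries the carbonyl oxygen and is bonded to O2, so the C5 and O2 pair is a lactone bridge running between C4 and C8.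

As drawn, from left to right, this step is a retro-Diels-Alder loss of carbon dioxide from the bicyclic adduct of a 2-pyrone and an alkyne.

Now the account of the step. The reactant contains a six-membered carbocycle. Going round it, the atoms are C4, C3, C7, C8, C6 and C9, with C4 and C8 as the bridgeheads. Two bonds break: C4-C5 and C8-O2. Both tie the lactone bridge to the carbocycle, so cutting them releases C5 and O2 as one small molecule, with the carbonyl oxygen still on C5. In that molecule O2-C5 rises to a double bond. Nothing new has to form between atoms that were apart in the reactant.

The carbocycle stays in one piece and turns into a benzene ring, keeping the same sequence of atoms. C4-C3, C4-C9, C7-C8 and C8-C6 are drawn single in the reactant, and each gains double-bond character in the product ring. C3-C7 and C9-C6 are drawn double in the reactant and end up as ring bonds of the benzene. The hydrogen on C4 stays where it is. The trifluoromethyl groups stay on C8 and C9, and C6 lies between those two carbons in the product ring.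

The question for this step: how far have C4-C5 and C8-O2 come at the saddle point?

Energies are electronic, at B3LYP-D3(BJ)/def2-SVP in the gas phase, counted from the minimum at the reactant end of the path; how far a bond has come means the share made of its change in Wiberg bond order between the path's two ends. The step has a barrier of 16.3 kcal/mol and a reaction energy of -55.2 kcal/mol. At the saddle point C4-C5 measures 1.77 Å (bond order 0.62) and C8-O2 measures 1.91 Å (bond order 0.45). There the two breaking bonds have come 41% of their way on the mean; in its class, 372 steps computed alike, the median is 39% and eight of ten lie between 36% and 41%: this step lies at the upper edge of that span, within a point of its end. Of these steps the half with a reaction energy of -53.4 kcal/mol or under has its saddle points at a median of 39%, the other half at 39%: within a point of each other: in this class the two halves do not part; this step is of the more downhill half. Its class beside two others computed alike, in the order of their median reaction energies; each gives that median and the median of how far the bonds have come at the saddle points: this step's own class, 372 steps: -53.4 kcal/mol, 39%; 237 steps of the kind a four-electron ring opening of a 2H-oxete: -27.4 kcal/mol, 49%; 218 steps of the kind a [1,5]-sigmatropic shift of a silyl group around a cyclopentadiene ring: +1.8 kcal/mol, 51%. Over the steps of this step's class the bond in C4-C5's place is the further along at the saddle point in 0 of every 100, the one in C8-O2's place in 83; in 17 the two are level or no call can be made; in this step C8-O2 is the further along. Within 3 points of the median of this step's class: there lie eight of ten or more of its steps, and so much a next step of the class has to allow for.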